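`c1csc(/[CH:3]=[CH:2]/[CH:9]=[CH2:4])c1.CC(=O)OC[CH:6]=[O:5]`

Let us start with what the board shows: C3 carries a thiophene ring and sits at one end of a chain of four carbons, the methylene end C4 sits at the other, and on the second molecule the aldehyde carbon C6 bears an acetoxymethyl group beside its oxygen O5. We draw the step as `c1csc(/[CH:3]=[CH:2]/[CH:9]=[CH2:4])c1.CC(=O)OC[CH:6]=[O:5]>>CC(=O)OC[C@@H:6]1[CH2:4][CH:9]=[CH:2][C@@H:3](c2cccs2)[O:5]1`.

The step drawn here, read from left to right, is a hetero-Diels-Alder reaction of a diene with a heterodienophile.

Two bonds form, C4-C6 and C3-O5, and they close a ring of six atoms in the product. C6-O5 drops to a single bond, C2-C3 and C4-C9 drop to single bonds, and C9-C2 rises to a double bond. The transition state is exo, with the acetoxymethyl group as the reference.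

What should this cost? The forecaster reasoned that the strong carbonyl pi bond and the poorly polarizable oxygen would make the aldehyde a slow partner. It reasoned that electron donation from the thiophene ring into the diene would bring the barrier down somewhat. For the overall step the forecaster reasoned that trading two pi bonds for two sigma bonds would release energy. It expected the new carbon-oxygen single bond to be a strong one. The forecaster expected the lost conjugation between diene and thiophene to take back some of that gain.

Before we write any energy, we fix our convention: the level is ωB97M-V/def2-TZVP//B3LYP-D3(BJ)/def2-SVP in the gas phase, the energies are given in electronic energy and a barrier is counted from the separated molecules, unless something else is named.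

How high is the saddle point? The calculation arrives at a barrier of 21.5 kcal/mol in electronic energy above the separated molecules at ωB97M-V/def2-TZVP//B3LYP-D3(BJ)/def2-SVP in the gas phase. The blind forecast of 27.0 kcal/mol for the barrier in electronic energy above the separated molecules at ωB97M-V/def2-TZVP//B3LYP-D3(BJ)/def2-SVP in the gas phase turned out 5.5 kcal/mol too high.

Now we walk through the kinds of energy. Zero-point motion brings us to a barrier of 24.2 kcal/mol in electronic energy with zero-point energy above the separated molecules at ωB97M-V/def2-TZVP//B3LYP-D3(BJ)/def2-SVP in the gas phase. The enthalpy of activation is the heat content of the saddle point minus that of the reactants, with zero-point energy and thermal motion of the nuclei included. For this saddle point we write a barrier of 23.1 kcal/mol in enthalpy above the separated molecules at ωB97M-V/def2-TZVP//B3LYP-D3(BJ)/def2-SVP in the gas phase. Next in line is a barrier of 38.4 kcal/mol in free energy (harmonic, 1 atm) above the separated molecules at ωB97M-V/def2-TZVP//B3LYP-D3(BJ)/def2-SVP in the gas phase. The treatment of the low modes brings us to a barrier of 39.2 kcal/mol in free energy (low modes after Grimme, 1 atm) above the separated molecules at ωB97M-V/def2-TZVP//B3LYP-D3(BJ)/def2-SVP in the gas phase. The standard state is our final change, and it gives a barrier of 37.3 kcal/mol in free energy (low modes after Grimme, 1 M) above the separated molecules at ωB97M-V/def2-TZVP//B3LYP-D3(BJ)/def2-SVP in the gas phase.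

Where does the count begin? A second starting point gives a barrier of 25.8 kcal/mol in electronic energy above the complex of the two partners at ωB97M-V/def2-TZVP//B3LYP-D3(BJ)/def2-SVP in the gas phase. The same zero in the last kind of free energy gives a barrier of 29.4 kcal/mol in free energy (low modes after Grimme, 1 M) above the complex of the two partners at ωB97M-V/def2-TZVP//B3LYP-D3(BJ)/def2-SVP in the gas phase.

Now, where does the step lead?

The path has a -21.0 kcal/mol reaction energy in electronic energy between the minima at the two ends of the path at ωB97M-V/def2-TZVP//B3LYP-D3(BJ)/def2-SVP in the gas phase. It also has a -16.7 kcal/mol reaction energy in electronic energy between the minima at the two ends of the path at B3LYP-D3(BJ)/def2-SVP in the gas phase. The two sides show a -26.4 kcal/mol reaction energy in electronic energy between the separate, relaxed molecules of the two sides at ωB97M-V/def2-TZVP//B3LYP-D3(BJ)/def2-SVP in the gas phase. The blind forecast of -20.0 kcal/mol for the reaction energy in electronic energy between the separate, relaxed molecules of the two sides at ωB97M-V/def2-TZVP//B3LYP-D3(BJ)/def2-SVP in the gas phase turned out 6.4 kcal/mol too high.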